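In `CCC/[N:1]=[CH:3]/[C:5]1=[C:9]([CH3:4])CCC1>>CCC[NH:1]/[CH:3]=[C:5]1/CCC[C:9]1=[CH2:4]`, N1 on the left carries a propyl group and a double bond to C3, and C3 bears one hydrogen and links to C5, a member of a five-membered carbon ring. C5 is double-bonded to its ring neighbour C9, and C9 carries the methyl group, C4, with H4 as one of its three hydrogens. The other three ring atoms are plain methylene groups. As drawn, from left to right, this step is a [1,5] sigmatropic shift of hydrogen from a methyl group, cis to the imine carbon and facing the lone pair of nitrogen, to the nitrogen of a 1-azadiene, giving a dienamine. The left side is one neutral molecule, an imine whose carbon is attached to a cyclopentene ring. The right side is one neutral molecule as well, built from the same atoms, with a hydrogen on nitrogen. H4 passes from C4 to N1: N1-H4 forms and C4-H4 breaks. C3-N1 drops to a single bond, and nitrogen has three single bonds on the right: to the propyl group, to C3 and to H4. C5-C3 rises to a double bond, which lies outside the ring at C5. C9-C5 drops to a single bond. C4-C9 rises to a double bond, and C4 stands as a methylene end on C9, outside the ring. One set of geometries, optimised at B3LYP-D3(BJ)/def2-SVP, serves both levels; the energies are electronic, in the gas phase; a reaction energy is the difference between the reactant and the product, each at its lowest located minimum. This step's reaction energy is 7.6 kcal/mol at M06-2X/def2-TZVP and 8.6 kcal/mol at ωB97M-V/def2-TZVP: a shift of +1.0 kcal/mol. In this class, with 193 steps counted, the same change of level shifts the reaction energy by +1.1 kcal/mol in the median, by +0.6 kcal/mol to +1.5 kcal/mol in eight of ten; this step, one of those counted, lies inside that span. With a further step of this class in hand, the estimate of the reaction energy at ωB97M-V/def2-TZVP is the value at M06-2X/def2-TZVP plus 1.1 kcal/mol, allowing 0.5 kcal/mol (how far that span reaches from its median); the margin tells how well the one level can stand in for the other in this class, not how accurate either is. For this step the rule yields 7.6 kcal/mol plus 1.1 kcal/mol, that is 8.7 kcal/mol; at ωB97M-V/def2-TZVP the calculation gives 8.6 kcal/mol, 0.1 kcal/mol away, inside the margin; the rule aside, 1.0 kcal/mol separates the value at M06-2X/def2-TZVP from the value at ωB97M-V/def2-TZVP.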